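Let us put on the board what the forecaster could see: the two drawn structures, the list of bonds that change, the method and the medium. What it could not see is any number from the calculation. The step is `[H]/N=C(/C/[CH:6]=[N:2]/[H])[C:8](C)([OH:7])[CH3:5]>>[H]/N=C(/C[CH:6]([NH2:2])[CH3:5])[C:8](C)=[O:7]`.

We read the drawing ourselves. In the reactant, C8 carries the hydroxyl group, O7 with H7, and the methyl carbon C5. C6 is doubly bonded to N2. In the product, C5 sits on C6 and the former H7 sits on N2. C5-C8 breaks and O7-H7 breaks; C6-C5 forms and N2-H7 forms. C6-N2 drops to a single bond, and C8-O7 rises to a double bond. The six atoms H7, O7, C8, C5, C6 and N2 make up the ring of reacting atoms.

Now the reasoning from the structures alone. The forecaster reasoned that the costly part would be the methyl group, a carbon that has to bridge two centres with poor overlap. It expected such an alkyl shift to cost more than a hydrogen shift in the same kind of ring. The forecaster thought the proton transfer from oxygen to nitrogen would help by giving the step some polar character, and it expected that help to bring the cost down against a purely homolytic picture. On geometry, the forecaster pictured the methyl carbon roughly equidistant between its two partners, and it guessed that the contact to C6 would be stretched. The proton was expected to be partly handed over to nitrogen at that point. The forecaster assumed that bond making and bond breaking would be balanced and that the energy release would be mild, so it expected a central transition state.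

Next we look at the geometry of the saddle point. The calculation gives C5-C8 at 2.18 Å and O7-H7 at 1.67 Å and C6-C5 at 2.51 Å and N2-H7 at 1.05 Å at the transition state. The methyl carbon thus sits nearer to C8 than to C6, less evenly placed than the forecaster pictured. To put these lengths on a common scale we need a convention: by bond order is meant the Wiberg bond order in the IAO basis, by charge the IAO charge, at B3LYP-D3(BJ)/def2-SVP on the data set's geometries. For the two bonds to hydrogen, O7-H7 has made 86% of its change in bond order at the transition state, and N2-H7 has made 82% of its change in bond order. For the two bonds to the methyl carbon, C5-C8 has made 59% of its change in bond order, and C6-C5 has made 26% of its change in bond order. Between the two kinds of bond, N2-H7 is further along than C5-C8 at the transition state. Over the whole ring, on average the four forming and breaking bonds stand at 63% of their change in bond order at the transition state. The methyl carbon itself is worth a glance: the calculation gives a charge of -0.57 e on C5, next to a charge of 0.30 e on C8.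

Now we need energies, and a convention for them: energies are given in electronic energy at B3LYP-D3/TZVP in the gas phase, unless something else is named, and a barrier is counted from the reactant as the data set optimised it on its own. The saddle point and the energies, at B3LYP-D3/TZVP, come from the RGD1 data set, which assigned the saddle point to this reaction with a trained classifier and reports no path followed from it at a DFT level; ours, on the data set's geometries, are the bond orders and charges, at B3LYP-D3(BJ)/def2-SVP. The data set lists this step in the opposite direction: the side told here as the reactant is the one that it lists as the product, and the barrier told here is counted from the data set's own energies of the saddle point and of that side.

For the climb, the calculation gives a barrier in electronic energy at B3LYP-D3/TZVP in the gas phase (above the reactant as the data set optimised it on its own) that comes to 54.3 kcal/mol. Between the two sides it gives a reaction energy in electronic energy at B3LYP-D3/TZVP in the gas phase (between the molecules of the two sides, each as the data set optimised it on its own) that comes to -12.4 kcal/mol. For the way back it gives a reverse barrier of 66.8 kcal/mol in electronic energy at B3LYP-D3/TZVP in the gas phase (above the product as the data set optimised it on its own).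

We go through the items one at a time. On the barrier: the blind forecast of 44.0 kcal/mol for the barrier in electronic energy at B3LYP-D3/TZVP in the gas phase (above the reactant as the data set optimised it on its own) came out 10.3 kcal/mol too low. On the new carbon-carbon contact: the blind forecast of 2.20 Å for C6-C5 at the transition state came out 0.31 Å too short. On the proton at nitrogen: the forecast of 1.30 Å for N2-H7 came out 0.25 Å too long. On the position of the saddle point: the blind forecast that the transition state would be central does not hold: the transition state is late.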